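In `C[O:1][C:3](=[O:8])[C:4](N)=[CH2:9]>>C[O:1][CH2:9][C:4](N)=[C:3]=[O:8]` C9-O1 forms. In the same step O1-C3 breaks. This step is classed by the bonds that change in it: a carbon-oxygen bond forms, a carbon-oxygen bond breaks, a carbon-carbon single bond becomes a double bond and a carbon-carbon double bond becomes a single bond; the other members are steps that start from one molecule, taken from two public data sets and computed anew, that share this pattern. Membership goes by the changing bonds and by which of them share an atom, not by what else the molecule bears; the largest member has 10 non-hydrogen atoms. The reactant is the methyl ester of an acrylic acid that carries an amino group on its alpha carbon. The ester oxygen O1 bears the methyl group and is bonded to the carbonyl carbon C3, which also bears the carbonyl oxygen O8. C3 is attached to C4, and C4 bears the amino group and a double bond to C9, a methylene end with two hydrogens. Reactant and product are isomers. O1, with its methyl group, is bonded to C9 in the product in place of C3. C9-C4 drops to a single bond, and C4-C3 rises to a double bond. The product is a ketene: C3 bears two double bonds, one to C4 and one to O8, while C4 bears the amino group and a new methoxymethyl group, whose methylene carbon is C9. At the saddle point four of the five labelled atoms form a ring, and the fifth lies outside it. One level throughout, B3LYP-D3(BJ)/def2-SVP, gas phase, geometries and harmonic frequencies included; in this class one molecule passes through the saddle point; each barrier is taken from the minimum at the reactant end of the path. To the electronic barrier is added the change in zero-point energy, the energy that a molecule's vibrations keep even at absolute zero. This step's barrier is 75.6 kcal/mol in electronic energy and 73.4 kcal/mol with zero-point energy: a correction of -2.2 kcal/mol. In the 284 steps counted for this class the median correction is -2.5 kcal/mol, four in five from -3.2 kcal/mol to -1.6 kcal/mol; this step's correction lies inside that range. For a further step of the class: its electronic barrier less 2.5 kcal/mol, margin 0.9 kcal/mol: enough in at least four of five counted steps. The rule's answer for this step is 73.1 kcal/mol, the calculated barrier 73.4 kcal/mol; they part by 0.3 kcal/mol: inside the margin.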